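A forecaster working blind had the two structures, the bonds that change, the level and the medium in hand. What it lacked was every number: any energy, any distance, any charge. Two molecules meet here: partner A is `COC(=O)[N+:9](=[O:3])[O-:6]`, which bears O3, O6 and N9, and partner B is `[CH2:5]=[CH:8]C(=O)OC`, which bears C5 and C8. In partner A, N9 carries the methoxycarbonyl group and the two oxygens O3 and O6. In partner B, C8 carries the ester group and C5 is the methylene end. The bonds O3-C5 and O6-C8 form, and the drawn product contains a ring of five atoms: N9, O3, C5, C8 and O6.

What could be reasoned from that alone? The forecaster reasoned that the nitro group would be a reluctant partner, in the mistaken belief that its delocalized charge would have to gather on the oxygens during attachment, when in fact the negative charge already lies on the oxygens, which become formally neutral as they bond to carbon. It reasoned that both partners would be electron-poor and that their frontier orbitals would match poorly. It expected a barrier above that of typical dipolar cycloadditions. The forecaster also reasoned that an attacking oxygen would go most readily to C5. It expected the ester on C8 to stabilize negative charge building up at that carbon. O3-C5 should therefore be the shorter bond at the transition state. O6-C8 should be the longer one, at the carbon that carries the ester. The forecaster reasoned that both forming bonds would stand between a van der Waals contact and a full bond, and it concluded that the transition state would be central.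

What has to be known to test all this? The first requirement is the position of the atoms at the saddle point. The optimised structure has an O3-C5 distance of 1.83 Å at the transition state. The forecast of 2.02 Å for O3-C5 was 0.19 Å too long. And the carbon that bears the ester? The same structure has an O6-C8 distance of 2.05 Å. The forecast of 2.32 Å for O6-C8 was 0.27 Å too long.

A distance at the saddle point needs a yardstick, and the product end supplies one, with an O3-C5 distance of 1.43 Å at the product end of the path and an O6-C8 distance of 1.44 Å. Distances still leave the bonding itself to be measured. For that question, by bond order is meant the Wiberg bond order in the IAO basis, by charge the IAO charge, at B3LYP-D3(BJ)/def2-SVP. The calculation finds a bond order of 0.53 for O3-C5 at the transition state and a bond order of 0.41 for O6-C8. The bonds of the original partners stand at a bond order of 1.21 for O3-N9, a bond order of 1.35 for C5-C8 and a bond order of 1.27 for N9-O6. How far has each new bond come? Here O3-C5 has made 56% of its change in bond order, and O6-C8 has made 44% of its change in bond order. The balance between them is expressed by a synchronicity of 0.88 at the transition state. Over the pair, the two forming bonds have made 50% of their change in bond order on average at the transition state. The blind forecast that the transition state would be central holds: this is a central transition state.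

Does anything intervene along the way? The path runs in one stage. Which way does electron density travel during the climb? Partner A has taken up 0.19 e of charge at the transition state, and partner B has given up 0.19 e of charge at the transition state.

That leaves the cost, and a cost needs a convention: energies are given in electronic energy at ωB97M-V/def2-TZVP//B3LYP-D3(BJ)/def2-SVP in the gas phase, unless something else is named, and a barrier is counted from the complex of the two partners. This step's numbers are for its exo transition state, which lies above the endo one. Which molecule pays for the deformation? The electronic distortion energy of partner B at B3LYP-D3(BJ)/def2-SVP in the gas phase, 10.4 kcal/mol, is smaller than that of partner A, 20.1 kcal/mol. The full account of the saddle point runs like this: the 20.1 kcal/mol of electronic energy to distort partner A, the 10.4 kcal/mol of electronic energy to distort partner B and the electronic interaction energy of -13.2 kcal/mol between them add up to the barrier of 17.3 kcal/mol in electronic energy above the separated molecules at B3LYP-D3(BJ)/def2-SVP in the gas phase. What does the step deliver from one end to the other? The calculation arrives at a reaction energy in electronic energy between the minima at the two ends of the path at ωB97M-V/def2-TZVP//B3LYP-D3(BJ)/def2-SVP in the gas phase that comes to -8.1 kcal/mol. The remaining question is the height of the climb from the complex itself. The computed saddle point stands at a barrier in electronic energy above the complex of the two partners at ωB97M-V/def2-TZVP//B3LYP-D3(BJ)/def2-SVP in the gas phase that comes to 30.4 kcal/mol. The blind forecast of 27.0 kcal/mol for the barrier in electronic energy above the complex of the two partners at ωB97M-V/def2-TZVP//B3LYP-D3(BJ)/def2-SVP in the gas phase was 3.4 kcal/mol too low.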